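`C[C:2]1=[C:8](c2ncco2)[CH2:4][C:3](=[O:1])[CH2:5]1`

What does replacing the oxazol-2-yl group on C8 by a 4-cyanophenyl group do to the barrier for the loss of carbon monoxide from a cyclic ketone? The reactants are `C[C:2]1=[C:8](c2ncco2)[CH2:4][C:3](=[O:1])[CH2:5]1` and `C[C:2]1=[C:8](c2ccc(C#N)cc2)[CH2:4][C:3](=[O:1])[CH2:5]1`. Each is a five-membered ring ketone with one carbon-carbon double bond. The carbonyl carbon C3 bears O1 and sits between the methylene carbons C4 and C5; C4 is bonded to C8, C5 is bonded to C2, and C2 and C8 share the double bond. C2 bears a methyl group in both members. The varied group stands on C8: the oxazol-2-yl group is joined through the ring carbon between nitrogen and oxygen, and the 4-cyanophenyl group through the ring carbon opposite the cyano group. The bonds C4-C3 and C5-C3 break, and C3 leaves with O1 as carbon monoxide. C4-C8 and C2-C5 rise to double bonds, C3-O1 rises to a triple bond, and C8-C2 drops to a single bond. The products are the dienes `[CH2:5]=[C:2](C)[C:8](=[CH2:4])c1ncco1` and `[CH2:5]=[C:2](C)[C:8](=[CH2:4])c1ccc(C#N)cc1`. The changed group stands on neither end of a breaking bond: C8 keeps its three neighbours and is bonded directly to C4.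

From the structures the forecaster reasoned that either ring on C8 would delocalize the developing diradical character at C4 and C5 to a closely similar degree. It expected the longer conjugated path of the 4-cyanophenyl ring and the easier coplanar arrangement of the oxazol-2-yl ring to roughly cancel. It concluded that the two barriers would be about the same, with the 4-cyanophenyl member very marginally lower.

Unless something else is named, an energy here is an electronic energy at ωB97M-V/def2-TZVP on geometries from B3LYP-D3(BJ)/def2-SVP in the gas phase, and a barrier is counted from the reactant at its lowest located minimum. Concerning the two barriers, the blind forecast that the two barriers would come out about the same does not hold: the barrier in electronic energy above the reactant at its lowest located minimum at ωB97M-V/def2-TZVP//B3LYP-D3(BJ)/def2-SVP in the gas phase for the oxazol-2-yl member, 58.6 kcal/mol, is higher than that for the 4-cyanophenyl member, 57.3 kcal/mol. The blind forecast of 0.4 kcal/mol for the gap between the two barriers in electronic energy above the reactant at its lowest located minimum at ωB97M-V/def2-TZVP//B3LYP-D3(BJ)/def2-SVP in the gas phase came out 0.9 kcal/mol too small. In the calculation of this pair, the barrier in electronic energy above the reactant at its lowest located minimum at ωB97M-V/def2-TZVP//B3LYP-D3(BJ)/def2-SVP in the gas phase of the 4-cyanophenyl member lies 1.3 kcal/mol below that of the oxazol-2-yl member.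

Each transition state comes next, and the bonds to ask about are C4-C3, whose C4 stands beside the changed carbon, then C5-C3. Bond orders are Wiberg bond orders in the IAO basis and charges are IAO charges, at B3LYP-D3(BJ)/def2-SVP. For these two bonds and the carbons C3, C4 and C5, the two members are about the same in the mean share of their change in bond order that the two breaking bonds have made, the charge on C4, the charge on C5 and the charge on C3, all at the transition state. Turning to how evenly the bonds change, the synchronicity at the transition state of the oxazol-2-yl member, 0.89, is smaller than that at the transition state of the 4-cyanophenyl member, 0.95. As for the position along the path, the transition state is central in both members. At the end of the step, the reaction energy in electronic energy between the separate, relaxed molecules of the two sides at ωB97M-V/def2-TZVP//B3LYP-D3(BJ)/def2-SVP in the gas phase for the oxazol-2-yl member, 29.1 kcal/mol, is higher than that for the 4-cyanophenyl member, 26.4 kcal/mol. As a final comparison, the barrier in electronic energy above the reactant at its lowest located minimum at B3LYP-D3(BJ)/def2-SVP in the gas phase for the oxazol-2-yl member, 56.8 kcal/mol, and that for the 4-cyanophenyl member, 55.8 kcal/mol, are about the same.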